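What does the step `FC(F)(F)[C:6]1=[N:4][C@@H:5](C2CCC2)[CH2:9]1>>FC(F)(F)[C:6](/[N:4]=[CH:5]/C1CCC1)=[CH2:9]` do to its bonds, where does its transition state lie, and how high is its barrier?

C6 bears the trifluoromethyl group and is double bonded to N4, C5 bears a hydrogen and the cyclobutyl group, and C9 is the methylene carbon between C5 and C6. The reactant is a ring of four atoms, three carbons and one nitrogen. As drawn, from left to right, this step is a four-electron ring opening of a 1-azetine. One bond breaks, C9-C5. Each of the two groups sits on or next to an end of that bond: the cyclobutyl group on C5, the trifluoromethyl group on C6, the neighbour of C9. In the drawn product, C9-C6 rises to a double bond and N4-C5 rises to a double bond, and C6-N4 drops to a single bond.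

Two questions remain open. How long has C9-C5 grown at the saddle point, and how far have the bond orders moved there? Bond orders are Wiberg bond orders in the IAO basis and charges are IAO charges, at B3LYP-D3(BJ)/def2-SVP. The optimised structures have C9-C5 measuring 1.56 Å at the reactant end of the path and C9-C5 measuring 2.11 Å at the transition state. C9-C5 stands at 45% of its change in bond order, with a C9-C5 bond order of 0.57. The three remaining bonds show a C9-C6 bond order of 1.32, an N4-C5 bond order of 1.30 and a C6-N4 bond order of 1.57.

Does charge collect at either end of the breaking bond? At one end the calculation places C9 with a charge of -0.29 e at the reactant end of the path and C9 with a charge of -0.36 e at the transition state. At the other end stand C5 with a charge of 0.02 e at the reactant end of the path and C5 with a charge of 0.06 e at the transition state.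

Where between reactant and product does this structure lie? The transition state is central, and the path runs in one stage.

How high is the climb to this saddle point, and where does the step end? Unless the sentence names something else, read every energy as electronic energy at ωB97M-V/def2-TZVP on geometries from B3LYP-D3(BJ)/def2-SVP in the gas phase and every barrier as measured from the minimum at the reactant end of the path. The ring opening costs a barrier of 33.9 kcal/mol in electronic energy above the minimum at the reactant end of the path at ωB97M-V/def2-TZVP//B3LYP-D3(BJ)/def2-SVP in the gas phase. Does a continuum of acetonitrile move that barrier? The barrier, counted from the reactant at its lowest located minimum, moves by 0.6 kcal/mol on the way from the gas phase into the SMD (solvation model based on density) continuum model of acetonitrile, at B3LYP-D3(BJ)/def2-SVP, in electronic energy: the two values count as about the same. The step closes with a reaction energy of -5.3 kcal/mol in electronic energy between the minima at the two ends of the path at ωB97M-V/def2-TZVP//B3LYP-D3(BJ)/def2-SVP in the gas phase.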